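`FC(F)(F)[C:4]#[N+:8][O-:2].COC[C:9]#[N:5]>>COC[c:9]1[o:2][n:8][c:4](C(F)(F)F)[n:5]1`

`FC(F)(F)[C:4]#[N+:8][O-:2].c1coc([C:9]#[N:5])n1>>FC(F)(F)[c:4]1[n:8][o:2][c:9](-c2ncco2)[n:5]1`

The pair shown is made of two reactions of a single class: each time, from left to right as drawn, a 1,3-dipolar cycloaddition of a nitrile oxide to a cyano group.

Both reactions start from the same nitrile oxide, a chain of C4, N8 and O2 with a trifluoromethyl group on C4, a plus charge on N8 and a minus charge on O2. In the methoxymethyl member and in the oxazol-2-yl member alike, its partner on the left-hand side carries a cyano group, the triple bond N5-C9. The right-hand side is one molecule in each case, a five-membered ring that runs O2, N8, C4, N5, C9 and carries no formal charges. Two bonds are new there: C4-N5 and O2-C9. Neither reaction loses a bond outright as drawn. What goes is the triple bonds: C4-N8 and N5-C9 are triple on the left and stand as double bonds in the ring. The one thing changed between the members is the group on C9. The methoxymethyl member has a methoxymethyl group there, joined through its methylene carbon, and the oxazol-2-yl member has an oxazole ring, joined through the carbon between that ring's oxygen and nitrogen. On each side of each reaction the group stands directly on C9, an atom that gains a bond to O2 and gives up its triple bond to N5.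

Both reaction energies are defined alike: the difference between the separate, relaxed molecules of the two sides, with the left-hand side subtracted; a difference of 1.0 kcal/mol or less is too close to call; above that, the lower reaction energy is the more negative or less positive one; what is compared throughout is the reaction energy at B3LYP-D3(BJ)/def2-SVP in the gas phase; structures are not part of the comparison: reactants and products are those of B3LYP-D3(BJ)/def2-SVP, and so are the harmonic frequencies; in the free energies the temperature is 298.15 K and each molecule is an ideal gas at 1 atm; where two molecules become one, the free motion of two is traded for vibration in one, and the entropy so lost puts the reaction energy in free energy above the electronic one. In electronic energy, -58.3 kcal/mol is computed as the reaction energy of the methoxymethyl member, -59.6 kcal/mol as that of the oxazol-2-yl member, so that the oxazol-2-yl member lies 1.3 kcal/mol lower. The methoxymethyl member has a reaction energy of -40.2 kcal/mol in free energy, the oxazol-2-yl member one of -41.7 kcal/mol; the two differ by 1.5 kcal/mol, with the oxazol-2-yl member the lower. The oxazol-2-yl member's reaction energy less the methoxymethyl member's equals the energy of an exchange on paper, in which the oxazol-2-yl member's reaction runs forwards and the methoxymethyl member's backwards. On going from electronic energy to free energy the reaction energy of the methoxymethyl member shifts by +18.1 kcal/mol, the one of the oxazol-2-yl member by +17.9 kcal/mol; the difference between the two changes by 0.2 kcal/mol, from -1.3 kcal/mol to -1.5 kcal/mol. From 45 reactions of this class 60 pairs were formed and counted: this change of the kind of energy shifts a reaction energy by 17.7 kcal/mol and the difference within a pair by 0.5 kcal/mol, median sizes; in eight pairs out of ten the difference changes by at most 1.3 kcal/mol; a lower member can be named in electronic energy in 39 pairs: in free energy the same member is lower in 31, the other in none, and the call is too close in 8; this pair is one of the pairs counted for the class. If a pair is a new one of this class, no correction is applied: the difference in electronic energy is taken over in free energy, and eight times out of ten that misses by 1.3 kcal/mol or less; in 31 of the 39 ranked pairs the lower member stays the same; single reaction energies are shifted at least twice as much, 17.7 kcal/mol against 0.5 kcal/mol in the median; agreement between the two settings is counted; the accuracy of the harmonic treatment is a separate matter. This pair: a change of 0.2 kcal/mol in the difference, within the 1.3 kcal/mol that covers eight pairs in ten; and the oxazol-2-yl member keeps the lower reaction energy from electronic energy to free energy.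

How often such an estimate holds was counted on some computed cases of the class; for further cases it may hold less often.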